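On seeing `CCC(=O)/[CH:1]=[CH:2]/[O:6][CH2:5]/[CH:8]=[CH:7]/C` next to `CCC(=O)[C@@H:1]([C@@H:7](C)[CH:8]=[CH2:5])[CH:2]=[O:6]`, the forecaster thought of a shift in which six atoms pass their bonds round a ring. The drawn structures say what has to happen. C1-C7 forms and O6-C5 breaks. C2-O6 rises to a double bond, which gives the aldehyde, and C5-C8 rises to a double bond, which gives the terminal alkene. C1-C2 drops to a single bond, and so does C8-C7. C1 bears the propanoyl group, C7 bears a methyl group, and both become stereocentres of the product.

How high would the barrier be? The forecaster reasoned that the propanoyl group on C1 would steady the negative character gathering on that side as the carbon-oxygen bond loosens, and that this should bring the barrier down. It reasoned that the methyl group on C7 would help the allyl end carry some positive character. The forecaster argued that the boat arrangement of the ring and the s-cis ketone would cost energy in return. The forecaster assumed that the methyl group and the propanoyl group would press on each other across the boat. Its barrier was the balance that it expected from these effects.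

What would the saddle point look like? The forecaster pictured a forming carbon-carbon bond that would still be long and a carbon-oxygen bond that would be stretched. It expected the bond changes to be about midway, and it guessed a central transition state.

Now the calculation, beginning with the geometry. The reacting atoms form a ring of six atoms at the saddle point, a boat with the ketone s-cis. On the forming side, the optimised structure has C1-C7 measuring 2.47 Å at the transition state, against C1-C7 measuring 1.58 Å at the product end of the path. The blind forecast of 2.27 Å for C1-C7 at the transition state was 0.20 Å too short.

The breaking bond comes next. The path begins with O6-C5 measuring 1.43 Å at the reactant end of the path and reaches the saddle point with O6-C5 measuring 2.05 Å at the transition state. For this distance, the forecast of 1.97 Å for O6-C5 was 0.08 Å too short, which counts as a hit.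

How far have the two bonds come in terms of electrons? A word on the measure: bond orders are Wiberg bond orders in the IAO basis and charges are IAO charges, at B3LYP-D3(BJ)/def2-SVP. The saddle point shows C1-C7 with a bond order of 0.24 at the transition state and O6-C5 with a bond order of 0.32. Counted as progress, C1-C7 stands at 26% of its change in bond order, while O6-C5 stands at 65% of its change in bond order. The four bonds of the ring that only change their order stand close to one another: C2-O6 with a bond order of 1.50, C5-C8 with a bond order of 1.46 and C8-C7 with a bond order of 1.48, and beside them C1-C2 with a bond order of 1.38. In the sequence of events, along the path O6-C5 changes before C1-C7, and along the path the bonds change in one stage.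

Where on the way from reactant to product does the saddle point lie? On average the two forming and breaking bonds stand at 45% of their change in bond order at the transition state. On that question, the blind forecast that the transition state would be central holds: the saddle point is central.

What do the charges do on the way up? The ether oxygen goes from O6 with a charge of -0.30 e at the reactant end of the path to O6 with a charge of -0.42 e at the transition state. The carbon with the propanoyl group goes from C1 with a charge of -0.31 e at the reactant end of the path to C1 with a charge of -0.27 e at the transition state.

The energies remain. By convention, energies are given in free energy (harmonic, 1 M) at M06-2X/def2-TZVP//B3LYP-D3(BJ)/def2-SVP in the gas phase, unless something else is named, and a barrier is counted from the reactant at its lowest located minimum. The step as a whole has a -8.5 kcal/mol reaction energy in free energy (harmonic, 1 M) between the separate, relaxed molecules of the two sides at M06-2X/def2-TZVP//B3LYP-D3(BJ)/def2-SVP in the gas phase. A continuum of acetonitrile touches the climb as follows: going from the gas phase to the SMD (solvation model based on density) continuum model of acetonitrile at B3LYP-D3(BJ)/def2-SVP, in electronic energy, lowers the barrier, counted from the reactant at its lowest located minimum, by 1.5 kcal/mol. The functional matters as well. One of the other functionals yields a 32.8 kcal/mol barrier in free energy (harmonic, 1 M) above the reactant at its lowest located minimum at PBE0-D3(BJ)/def2-TZVP//B3LYP-D3(BJ)/def2-SVP in the gas phase. A second yields a 35.9 kcal/mol barrier in free energy (harmonic, 1 M) above the reactant at its lowest located minimum at ωB97X-D/def2-TZVP//B3LYP-D3(BJ)/def2-SVP in the gas phase. The climb that the text's own convention asks for is a 38.4 kcal/mol barrier in free energy (harmonic, 1 M) above the reactant at its lowest located minimum at M06-2X/def2-TZVP//B3LYP-D3(BJ)/def2-SVP in the gas phase. Set against this number, the blind forecast of 31.0 kcal/mol for the barrier in free energy (harmonic, 1 M) above the reactant at its lowest located minimum at M06-2X/def2-TZVP//B3LYP-D3(BJ)/def2-SVP in the gas phase was 7.4 kcal/mol too low.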